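`[N-:4]=[N+:7]=[O:8].CC(C)O[C:3]1=[CH:5]CCCC1`

Start with the ring of five reacting atoms at the saddle point, the ring in which the bonds change: C3, C5, N4, N7 and O8. You can find all five in the reaction as drawn: `[N-:4]=[N+:7]=[O:8].CC(C)O[C:3]1=[CH:5]CCCC1>>CC(C)O[C@:3]12CCCC[C@H:5]1[N:4]=[N:7][O:8]2`. Which molecule brings what? Nitrous oxide brings the chain N4, N7, O8. The other partner brings C3 and C5, the two ends of the double bond in its six-membered carbon ring. C3 carries the isopropoxy group, and C5 carries a hydrogen. What has to happen? Two new bonds appear: O8-C3 forms at one end of the chain, and N4-C5 forms at the other. In the drawing, C3-C5 drops to a single bond, and so does O8-N7.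

As drawn, from left to right, this step is a 1,3-dipolar cycloaddition of nitrous oxide to an alkene.

How high is the saddle point between these two sides? Any answer belongs to a level. The saddle point and the minima on both sides were optimised at B3LYP-D3(BJ)/def2-SVP, and every other level you meet here is a single point on those geometries. What follows is electronic energy at B3LYP-D3(BJ)/def2-SVP in the gas phase, with each barrier counted from the separated molecules, wherever nothing else is named.

Two questions are open. What does the larger basis set do to this barrier, with the functional unchanged? And what does the level with another functional do, measured from the same reference? Take the basis set first. With B3LYP-D3(BJ)/def2-SVP as the reference, B3LYP-D3(BJ)/def2-TZVP//B3LYP-D3(BJ)/def2-SVP gives a barrier, counted from the separated molecules, that is 3.7 kcal/mol higher, in electronic energy in the gas phase. Now the other functional. With B3LYP-D3(BJ)/def2-SVP as the reference, ωB97X-D/def2-TZVP//B3LYP-D3(BJ)/def2-SVP gives a barrier, counted from the separated molecules, that is 9.3 kcal/mol higher, in electronic energy in the gas phase.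

Where, then, do the barriers themselves stand? With the saddle point and the minima on both sides kept as optimised at B3LYP-D3(BJ)/def2-SVP, the barrier in electronic energy above the separated molecules in the gas phase comes to 21.5 kcal/mol at B3LYP-D3(BJ)/def2-SVP, 25.2 kcal/mol at B3LYP-D3(BJ)/def2-TZVP and 30.8 kcal/mol at ωB97X-D/def2-TZVP.

Now leave the saddle point and look at the two ends of the reaction. What separates the relaxed molecules on the left from the relaxed product on the right? The calculation gives a reaction energy of -9.8 kcal/mol in electronic energy between the separate, relaxed molecules of the two sides at B3LYP-D3(BJ)/def2-SVP in the gas phase. Next stands a reaction energy of -5.2 kcal/mol in electronic energy between the separate, relaxed molecules of the two sides at B3LYP-D3(BJ)/def2-TZVP//B3LYP-D3(BJ)/def2-SVP in the gas phase. For the third level, you arrive at a reaction energy of -9.3 kcal/mol in electronic energy between the separate, relaxed molecules of the two sides at ωB97X-D/def2-TZVP//B3LYP-D3(BJ)/def2-SVP in the gas phase.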